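In `COC(=O)c1ccc([C:1]2=[CH:8][O:4][C:2]2(C)C)cc1>>COC(=O)c1ccc([C:1]([CH:8]=[O:4])=[C:2](C)C)cc1` one bond has to be broken, O4-C2, and no two atoms that stand apart in the reactant come to be joined. The reactant is a neutral molecule built on a four-membered ring of one oxygen and three carbons, with one carbon-carbon double bond in that ring. Read round the ring, the atoms run C1, C8, O4, C2 and back to C1. C1 and C8 are the two doubly bonded carbons; C8 is joined to O4 by a single bond, and C1 is joined to C2 by a single bond. O4 has only its two ring neighbours, C8 and C2. C8 carries one hydrogen. C2 has four single bonds: to O4, to C1 and to two methyl groups. C1 bears a benzene ring, and para to C1 on that benzene ring stands a methyl ester group. As O4-C2 breaks, the ring at these four atoms opens. In the same step O4-C8 rises to a double bond, C1-C2 rises to a double bond, and C8-C1 drops to a single bond. The product is an aldehyde: O4 is now the carbonyl oxygen on C8, and C1 carries this aldehyde group on a new alkene whose other carbon is C2.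

58 reactions that we have computed ourselves make up a card (the numbers of one class's reactions, counted together) of this reaction's class: each is, as drawn, a four-electron ring opening of a 2H-oxete; these reactions all start from 2H-oxete, 3-methyl-2H-oxete, or a 2,2-dimethyl-2H-oxete with a group at position 3. Energies are electronic energies at ωB97M-V/def2-TZVP//B3LYP-D3(BJ)/def2-SVP in the gas phase; a barrier counts from the minimum at the reactant end of the path. With 27.9 kcal/mol as their median, eight of ten of the card's barriers fall between 25.6 kcal/mol and 30.1 kcal/mol. With each member left out in turn, the median of the others misses its barrier by 1.4 kcal/mol on the mean and comes within two kcal/mol for 76% of them. This reaction's own estimate, made without it, is 28.0 kcal/mol. For this reaction the calculation gives a barrier of 27.8 kcal/mol. Among the card's barriers this one lies inside the span that holds eight of ten. The estimate came out 0.2 kcal/mol too high, a miss smaller than the card's mean error of 1.4 kcal/mol. At the saddle point, in eight of ten of the card's reactions O4-C2 measures between 2.06 Å and 2.12 Å; the card's estimate is 2.09 Å, the calculated length 2.09 Å.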